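Take the reaction as drawn, `CC(C)CC[C:1]1(F)[N:5]=[N:4]1>>CC(C)CC[C:1]F.[N:5]#[N:4]`, and ask what sits on the reacting atoms. C1 carries a fluorine and a saturated chain: two methylene groups, then a carbon bearing two methyl groups. N4 and N5 carry no substituent. As drawn, from left to right, this step is a loss of dinitrogen from a diazirine to a carbene.

What kind of molecule is the reactant? It is a three-membered ring of one carbon and two nitrogens, with a double bond between the nitrogens. Which bonds change? C1-N5 breaks and C1-N4 breaks, and no bond forms. What is new on the right? There are two molecules: dinitrogen, where N5-N4 rises to a triple bond, and a carbene, where C1 bears the fluorine and the chain and nothing else.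

Measured from the reactant at its lowest located minimum, the two barriers share one level, B3LYP-D3(BJ)/def2-SVP in the gas phase, which also gave geometries and harmonic frequencies; in this class one molecule passes through the saddle point. The zero-point energy is the vibrational energy left at absolute zero; the saddle point's share less the starting point's is added to the electronic barrier. This step's barrier goes from 36.3 kcal/mol in electronic energy to 33.9 kcal/mol with zero-point energy: by -2.4 kcal/mol. Four in five corrections among 106 counted steps of this class fall between -2.4 kcal/mol and -1.7 kcal/mol; the median is -2.2 kcal/mol; the step told here lies at the lower end of that range. To estimate a further step of this class, take 2.2 kcal/mol off its electronic barrier and expect to be within 0.5 kcal/mol, as for at least four in five counted steps. Tried on this step: 36.3 kcal/mol with 2.2 kcal/mol taken off comes to 34.1 kcal/mol; the calculation gives 33.9 kcal/mol: 0.2 kcal/mol off, inside the margin.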